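We have four bonds to account for in `O=[c:2]1[o:3][n:1][c:4](-[c:8]2ccc(C(F)F)o2)[o:7]1>>O=[C:2]=[O:3].FC(F)c1cc[c:8]([N:1]=[C:4]=[O:7])o1`: C8-N1 forms, while C8-C4, N1-O3 and C2-O7 break. Let us take this slowly and go round the structures atom by atom.

As drawn, from left to right, this step is a loss of carbon dioxide from a dioxazolone to an isocyanate (the Lossen type).

The reactant holds a five-membered ring made of C2, O3, N1, C4 and O7. There is an exocyclic oxygen double-bonded to C2, and C4 carries a furan ring through its carbon C8. That furan ring also bears a difluoromethyl group. On the right-hand side, C2, O3 and the exocyclic oxygen make up carbon dioxide, and O3-C2 rises to a double bond. N1, C4 and O7 stay joined in the isocyanate, where C4-O7 rises to a double bond. The furan carbon C8 now stands on N1.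

So we have two questions for the calculation. How high is the saddle point that connects these two sides, and by how much does that number differ from one level to another? And what energy separates the two sides of the equation?

To talk about energies, we need our convention. The level is B3LYP-D3(BJ)/def2-SVP in the gas phase, the energies are given in electronic energy and a barrier is counted from the reactant at its lowest located minimum, unless something else is named. We optimise the saddle point and the minima on both sides at B3LYP-D3(BJ)/def2-SVP, and every other level here is a single point on those geometries.

Let us write the shifts on the board ahead of the barriers, taking one level after another. In the calculation, set against B3LYP-D3(BJ)/def2-SVP, M06-2X/def2-TZVP//B3LYP-D3(BJ)/def2-SVP raises the barrier, counted from the reactant at its lowest located minimum, by 7.9 kcal/mol; both barriers are in electronic energy in the gas phase. For the other single point, set against B3LYP-D3(BJ)/def2-SVP, PBE0-D3(BJ)/def2-SVP//B3LYP-D3(BJ)/def2-SVP raises the barrier, counted from the reactant at its lowest located minimum, by 7.1 kcal/mol; both barriers are in electronic energy in the gas phase.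

With the shifts in place, we can write down the barriers themselves, in the same order: on the geometries optimised at B3LYP-D3(BJ)/def2-SVP, the saddle point's and those of the minima on both sides, the barrier in electronic energy above the reactant at its lowest located minimum in the gas phase comes to 40.6 kcal/mol at B3LYP-D3(BJ)/def2-SVP, 48.5 kcal/mol at M06-2X/def2-TZVP and 47.7 kcal/mol at PBE0-D3(BJ)/def2-SVP.

Now we come to the second question, the energy between the two sides of the equation. The calculation gives a -44.3 kcal/mol reaction energy between the separate, relaxed molecules of the two sides, in electronic energy at B3LYP-D3(BJ)/def2-SVP in the gas phase. Next to it we write a -42.9 kcal/mol reaction energy between the separate, relaxed molecules of the two sides, in electronic energy at M06-2X/def2-TZVP//B3LYP-D3(BJ)/def2-SVP in the gas phase. The remaining single point brings a -39.2 kcal/mol reaction energy between the separate, relaxed molecules of the two sides, in electronic energy at PBE0-D3(BJ)/def2-SVP//B3LYP-D3(BJ)/def2-SVP in the gas phase.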